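Which bonds are made and broken in `COc1ccc(/[CH:3]=[CH:6]\[CH2:1][SiH3:7])cc1>>COc1ccc([C@@H:3]([CH:6]=[CH2:1])[SiH3:7])cc1`? Si7-C3 forms and Si7-C1 breaks. One molecule stands on each side of the arrow, and the two are isomers: every atom of the reactant is found again in the product, with Si7 bonded to a different carbon.

As drawn, from left to right, this step is a 1,3-silyl shift of an allylsilane.

What happens to the carbon chain that links the two ends? On the left the three carbons run in the sequence C3, C6, C1, with the double bond between C3 and C6 and a single bond between C6 and C1. On the right the sequence is the same, and the double bond stands between C6 and C1. C1-C6 rises to a double bond, and C6-C3 drops to a single bond. The chain itself stays in one piece throughout.

What does each reacting carbon carry? C1 begins as a methylene group that bears the silyl group and is bonded to C6. It ends as the terminal methylene of a vinyl group, with its two hydrogens and no silicon on it. C6 stands between the other two carbons and carries one hydrogen on each side of the arrow. C3 also carries one hydrogen on each side, and it carries an aryl ring as well. That ring is a benzene ring with a methoxy group para to the position where C3 is attached.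

What does the silicon carry? Si7 bears three hydrogens on each side of the arrow, and its one bond to carbon is the bond that moves from C1 to C3. It has no carbon substituent of its own.

How does C3 differ between the two drawings? In the reactant it is an alkene carbon, and the double bond is drawn with the aryl ring and C1 cis across it. In the product it is a saturated carbon with four different groups: the hydrogen, the aryl ring, the silyl group and the vinyl group. It is a stereocentre there, drawn with one definite configuration.

How far a bond has come means the share that it has made of its change in Wiberg bond order between the path's two ends; energies are electronic, at B3LYP-D3(BJ)/def2-SVP, in the gas phase, counted from the minimum at the reactant end of the path. This step's barrier is 47.8 kcal/mol and its reaction energy +4.4 kcal/mol. At the saddle point Si7-C3 measures 2.40 Å (bond order 0.22) and Si7-C1 measures 2.41 Å (bond order 0.21). The 45 steps of its class, computed alike, have a median of 52% for how far the two forming and breaking bonds have come at the saddle point, and eight of ten lie between 50% and 54%; here it is 49% on the mean: this step lies at the lower edge of that span, within a point of its end. These steps split at their median reaction energy, +4.2 kcal/mol: the less uphill half has its saddle points at a median of 51%, the other half at 53%: in this class the bonds have come less far at the saddle points of the less uphill steps; this step is of the more uphill half. Its class beside two others computed alike, in the order of their median reaction energies; each gives that median and the median of how far the bonds have come at the saddle points: a Diels-Alder reaction with an alkyne as the dienophile, 78 steps: -54.9 kcal/mol, 29%; a four-centre beta-elimination of a 2-substituted ethylsilane, 33 steps: -6.3 kcal/mol, 54%; this step's class, 45 steps: +4.2 kcal/mol, 52%. In 0 of every 100 steps of this step's class the bond that stands in Si7-C3's place is further along at the saddle point than the one in Si7-C1's, in 100 the other way round; in 0 the two are level or no call can be made; in this step Si7-C1 is the further along. A next step of this step's class has 2 points to allow for around the class's median: eight of ten or more of its steps keep within that; less far the less uphill that next step is.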